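How much does the barrier of this ring closure differ from one level of theory to the next?

Start with the ring of atoms in which the bonds change: at the saddle point of `C/[C:6](N)=[C:3](N)\[C:4](N)=[CH:7]/C>>C[C:6]1(N)[C:3](N)=[C:4](N)[CH:7]1C`, the reacting atoms C6, C3, C4 and C7 form a ring of four atoms. Now read the two drawings side by side. The reactant is an open chain of four carbons, C6, C3, C4 and C7, with two double bonds. C6, C3 and C4 each carry an amino group, C6 and C7 each carry a methyl group, and C7 also carries a hydrogen. The two chain ends are unbonded. In the product, C6-C7 is a new bond, C3-C6 drops to a single bond, C4-C7 drops to a single bond, and C3-C4 rises to a double bond. One bond forms and none breaks.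

The saddle point and the minima on both sides were optimised at B3LYP-D3(BJ)/def2-SVP. Every other level here is a single point on those geometries. Two questions are open. How high is the barrier at the level of the optimisation? And what do the other levels give for the barrier and the reaction energy?

Energies are given in electronic energy at B3LYP-D3(BJ)/def2-SVP in the gas phase, unless something else is named, and a barrier is counted from the minimum at the reactant end of the path. Take the level of the optimisation itself. The ring closure faces a barrier in electronic energy above the minimum at the reactant end of the path at B3LYP-D3(BJ)/def2-SVP in the gas phase that comes to 35.3 kcal/mol. For the whole step the calculation gives a 12.2 kcal/mol reaction energy in electronic energy between the minima at the two ends of the path at B3LYP-D3(BJ)/def2-SVP in the gas phase.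

Next in line comes B3LYP/def2-SVP, which shares its basis set with the level of the optimisation. On those geometries the calculation yields a barrier in electronic energy above the minimum at the reactant end of the path at B3LYP/def2-SVP//B3LYP-D3(BJ)/def2-SVP in the gas phase that comes to 35.4 kcal/mol. For the whole step it yields an 11.6 kcal/mol reaction energy in electronic energy between the minima at the two ends of the path at B3LYP/def2-SVP//B3LYP-D3(BJ)/def2-SVP in the gas phase. Going from B3LYP-D3(BJ)/def2-SVP to B3LYP/def2-SVP//B3LYP-D3(BJ)/def2-SVP, in electronic energy in the gas phase, moves the barrier, counted from the minimum at the reactant end of the path, by 0.2 kcal/mol, which counts as about the same.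

Last comes the level with another functional and another basis set. The ring closure now faces a barrier in electronic energy above the minimum at the reactant end of the path at ωB97M-V/def2-TZVP//B3LYP-D3(BJ)/def2-SVP in the gas phase that comes to 37.1 kcal/mol. The whole step comes with an 8.7 kcal/mol reaction energy in electronic energy between the minima at the two ends of the path at ωB97M-V/def2-TZVP//B3LYP-D3(BJ)/def2-SVP in the gas phase. Going from B3LYP-D3(BJ)/def2-SVP to ωB97M-V/def2-TZVP//B3LYP-D3(BJ)/def2-SVP, in electronic energy in the gas phase, raises the barrier, counted from the minimum at the reactant end of the path, by 1.8 kcal/mol.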